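We begin at the board with the bond that forms and the bond that breaks: `[Pd+:5]([c:2]1c2CC/C(=C\C(=O)NC3CC3)c2cc(F)c1)(<-[OH:3][B-:1](O)(O)[c:6]1ccc(F)cc1)<-[P:4](c1c(-c2ccccc2)cccc1)(C(C)(C)C)C(C)(C)C>>[Pd:5](<-[OH:3][B:1](O)O)([c:6]1ccc(F)cc1)([c:2]1cc(cc2/C(CCc21)=C/C(NC1CC1)=O)F)<-[P:4](c1ccccc1-c1ccccc1)(C(C)(C)C)C(C)(C)C`. C6 leaves B1 for Pd5. The step is an aryl transfer from boron to palladium (a transmetalation). On Pd5 we read the aryl carbon C2, the boronate oxygen O3 and the phosphorus P4. P4 belongs to biphenylyl di-tert-butylphosphine. On B1 we read O3, its other hydroxyl groups and the fluorophenyl ring through C6. C6 already touches Pd5 at the start, though the drawing shows no bond between the two. A neural network potential named OrbMol v2 yielded both geometries and energies.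

The forecaster saw a neutral zwitterion, with a cationic palladium bound through O3 to a tetrahedral borate, and judged that the aryl group was already in position and needed little reorganisation. It took the step as a shift of the boron to carbon bonding pair onto the electrophilic metal, through a four-membered ring of palladium, oxygen, boron and carbon. The electron-rich borate aryl, trimmed only a little by fluorine, and the strongly accepting metal pointed it to a low barrier. The cost it counted lay in stretching the bond from C6 to B1 while the ring tightened and the aryl tilted against the tert-butyl groups, with a further penalty for placing the new aryl opposite the phosphorus. The product, it reasoned, gained a full palladium to aryl bond, lost its charge separation and released neutral boric acid still weakly held through O3. The weak dative link and the two aryl groups side by side on the metal limited that gain, and it settled on moderate exothermicity. An exothermic step suggested a top somewhat early to central, with the new bond nearly formed and the old one only partly stretched.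

Only this step of the coupling was computed, starting from the bound boronate. The energies come first for us. Energies are gas-phase electronic energy, measured from the starting form. We find a barrier of 9.1 kcal/mol. The barrier is that of a single starting conformer. For the barrier the guess stood at 9.0 kcal/mol, 0.1 kcal/mol too low. The step ends 6.5 kcal/mol below its start, which leaves a barrier of 15.6 kcal/mol for the way back. The guess of -13.0 kcal/mol for the end minus the start lay 6.5 kcal/mol too low. The potential was trained to match ωB97M-V in def2-TZVPD. Now we turn to the geometry. Around Pd5, C6 faces P4 and O3 faces C2 at the top. Pd5-C6 is 2.14 Å at the top, against 2.37 Å at the outset and 2.02 Å at the finish. On the forming bond at the transition state the forecaster named 2.25 Å, which is 0.11 Å too long. At the outset C6-B1 is 1.65 Å, at the top 1.97 Å. The forecast of 1.85 Å for the breaking bond at the saddle point was 0.12 Å too short. We finish with the other bonds on the metal. Pd5-C2 stays at 1.99 Å throughout. Pd5-O3 goes from 2.13 Å at the outset to 2.16 Å at the top. At the top Pd5-P4 reads 2.40 Å; it is 2.34 Å at the outset and 2.50 Å at the finish. The angle P4-Pd5-C6 runs from 173° at the top to 175° at the finish.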